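The forecaster could see the structures, the bonds that change, the level, the medium and what was asked; it could see no number from the calculation. The reaction in front of it was `COc1cc[n:5]cc1.C=CC[CH2:8][Cl:7]>>C=CC[CH2:8][n+:5]1ccc(OC)cc1.[Cl-:7]`. As drawn, from left to right, this step is a Menshutkin-type alkylation of an azine at nitrogen by an alkyl halide. Partner A is `COc1cc[n:5]cc1`, which bears N5, and partner B is `C=CC[CH2:8][Cl:7]`, which bears Cl7 and C8. In partner A the ring nitrogen N5 sits opposite the ring carbon that carries the methoxy group. Partner B is a chain of four carbons, with Cl7 on the end carbon C8 and a double bond at the other end. N5-C8 is the new bond and C8-Cl7 breaks. Two neutral molecules go in, and the right-hand side shows a ring nitrogen with a formal positive charge and a free chloride.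

The forecaster reasoned that the methoxy group would push electron density onto the ring nitrogen. It reasoned that this would make N5 a stronger attacker than the same ring without the group, and that the barrier should come down a little. The forecaster judged C8 a plain primary carbon because the double bond would be too remote to help. The forecaster thought chloride only a moderate leaving group. It expected the polar medium to ease the separation of charge. From these points the forecaster inferred a figure for the barrier.

The forecaster then turned to the shape at the top of the climb. It reasoned that C8-Cl7 would need a good stretch before chlorine could carry its negative charge. It expected N5-C8 to stay clearly longer than the finished bond. It guessed one length for each of the two bonds. It judged that the two bonds would be stretched by comparable fractions and that the transition state would be central.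

Now to the calculation. What does the top of the step look like? The optimised saddle point carries a single imaginary frequency of 435i cm-1, and along the path the bonds change in one stage. N5-C8 makes up 46% of the stretching of the two forming and breaking bonds in the imaginary mode, and C8-Cl7 makes up 54% of the stretching of the two forming and breaking bonds in the imaginary mode. The three reacting atoms make an angle N5-C8-Cl7 of 164° at the transition state.

Energy comes next. What follows is electronic energy at ωB97M-V/def2-TZVP on geometries from B3LYP-D3(BJ)/ma-def2-SVP (with p functions on hydrogen) in a conductor-like polarizable continuum model of acetonitrile wherever nothing else is named, with each barrier counted from the separated molecules; the geometries were optimised in that medium too. How is the cost shared between the two partners? The 0.2 kcal/mol of electronic energy to distort partner A, the 20.8 kcal/mol of electronic energy to distort partner B and the electronic interaction energy of -8.8 kcal/mol between them add up to the barrier of 12.2 kcal/mol in electronic energy above the separated molecules at B3LYP-D3(BJ)/ma-def2-SVP (with p functions on hydrogen) in a conductor-like polarizable continuum model of acetonitrile. The calculation's figure for the step is a barrier in electronic energy above the separated molecules at ωB97M-V/def2-TZVP//B3LYP-D3(BJ)/ma-def2-SVP (with p functions on hydrogen) in a conductor-like polarizable continuum model of acetonitrile that comes to 19.0 kcal/mol. The blind forecast of 24.0 kcal/mol for the barrier in electronic energy above the separated molecules at ωB97M-V/def2-TZVP//B3LYP-D3(BJ)/ma-def2-SVP (with p functions on hydrogen) in a conductor-like polarizable continuum model of acetonitrile came out 5.0 kcal/mol too high. Across the whole step, the two sides differ by a reaction energy in electronic energy between the separate, relaxed molecules of the two sides at ωB97M-V/def2-TZVP//B3LYP-D3(BJ)/ma-def2-SVP (with p functions on hydrogen) in a conductor-like polarizable continuum model of acetonitrile that comes to -15.3 kcal/mol.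

How stretched are the two bonds at the saddle point? Partner B opens the path with C8-Cl7 at 1.84 Å at the reactant end of the path, and then comes C8-Cl7 at 2.31 Å at the transition state. The forecast of 2.32 Å for C8-Cl7 came out 0.01 Å too long, which counts as a hit. The new bond has two figures to set side by side: N5-C8 at 1.48 Å at the product end of the path and N5-C8 at 2.25 Å at the transition state. The forecast of 2.08 Å for N5-C8 came out 0.17 Å too short.

Where has the charge gone, and how far have the bonds come? By bond order is meant the Wiberg bond order in the IAO basis, by charge the IAO charge, at B3LYP-D3(BJ)/ma-def2-SVP (with p functions on hydrogen). On N5 the two charges are a charge of -0.36 e on N5 at the reactant end of the path and a charge of -0.23 e on N5 at the transition state. On Cl7 the pair reads a charge of -0.19 e on Cl7 at the reactant end of the path and a charge of -0.62 e on Cl7 at the transition state. Between the partners, partner A has given up 0.21 e of charge at the transition state, and partner B has taken up 0.21 e of charge at the transition state. The bonds themselves show a bond order of 0.27 for N5-C8 at the transition state and a bond order of 0.50 for C8-Cl7. N5-C8 stands at 29% of its change in bond order, and C8-Cl7 stands at 47% of its change in bond order. The two forming and breaking bonds have made 38% of their change in bond order on average. The blind forecast that the transition state would be central does not hold: the transition state is early.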